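Which bonds change in the step `O=[C:5]1[CH2:7][C@@H:4](c2ccccn2)[CH2:1]1>>O=[C:5]=[CH2:7].c1ccc([CH:4]=[CH2:1])nc1`, and what does the calculation give for its two sides? The reacting carbons carry two different groups: C5 is a carbonyl carbon, its oxygen doubly bonded, and C4 bears a pyridine ring through the ring carbon next to nitrogen, while C1 and C7 are methylene carbons. The one molecule on the left, `O=[C:5]1[CH2:7][CH:4](c2ccccn2)[CH2:1]1`, has a four-membered carbon ring; the right side has two molecules, the ketene `[CH2:7]=[C:5]=O` and the alkene `[CH2:1]=[CH:4]c1ccccn1`. As drawn, from left to right, this step is a [2+2] cycloreversion of a cyclobutanone to a ketene and an alkene. In the reactant, C7 links C5 to C4, and C1 links C4 to C5. Two bonds break, C7-C4 and C1-C5, and these two stand opposite each other in the ring. No bond on the product side joins two atoms that were unbonded in the reactant. C7-C5 rises to a double bond, and the ketene consists of C7, C5 and the oxygen on C5, with C5 doubly bonded to both of these neighbours. C4-C1 rises to a double bond as well, and the alkene has C1 as its methylene end and C4 as the end bearing the pyridine ring. Each reaction energy is the difference between the separate, relaxed molecules of the two sides: what the product side has, less what the reactant side has; in this class one molecule becomes two; a single level serves throughout, B3LYP-D3(BJ)/def2-SVP in the gas phase, for geometries and harmonic frequencies too. For this step the calculation gives a reaction energy of 25.8 kcal/mol in electronic energy and of 21.2 kcal/mol with zero-point energy: its correction is -4.6 kcal/mol. Zero-point energy is what vibrations hold even at absolute zero; where one molecule splits, some of its vibrations turn into translation and rotation of the two parts, which takes from the product side's zero-point energy. Leaving the class aside and counting all 8,144 computed steps in which one molecule becomes two, none larger than 24 non-hydrogen atoms, -3.8 kcal/mol is the median correction, and from -5.0 kcal/mol to -2.4 kcal/mol lie four in five; for any such step of a class not counted here: take 3.8 kcal/mol off its electronic reaction energy; margin 1.4 kcal/mol. Within the class, over 53 counted steps, the correction has its median at -4.6 kcal/mol; -5.0 kcal/mol to -4.4 kcal/mol holds four of five; the step told here stands inside that range. With the class known, take 4.6 kcal/mol off a further step's electronic reaction energy to get the one with zero-point energy, with a margin of 0.4 kcal/mol, that range's farthest reach from its median; the margins told here describe the correction's spread, not the reaction energy's accuracy. For this step the coarser estimate is 22.0 kcal/mol, the computed value 21.2 kcal/mol: 0.8 kcal/mol away, inside the coarser rule's margin of 1.4 kcal/mol. The class's rule on this step: 25.8 kcal/mol less 4.6 kcal/mol gives 21.2 kcal/mol, which is the computed value to the tenth; of the two the class's rule lands nearer.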